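A: As drawn, `C[N:5]=[O:11].C=[C:3](C)[O:10]C>>C=[C:3](C)[O:11][N:5](C)[O:10]C` is the first reaction and `C[C:2](O)=[O:14].O1[CH2:9][CH:8]1[CH3:12]>>C[C:2](O)([OH:14])[CH2:9]O[CH:8]=[CH2:12]` the second reaction.

B: Nitrosomethane taking up a methoxy group, acetic acid taking up a ring-opened methyloxirane: which of these has the higher barrier, and what becomes of the gap between them on the way from electronic energy to free energy?

A: Start with the molecules of the first reaction. `C[N:5]=[O:11]` is nitrosomethane: N5 bears a methyl group and a double bond to O11. `C=[C:3](C)[O:10]C` carries three groups on C3: a methylene end joined by a double bond, a methyl group and the methoxy group of O10.

B: Stay on O10. It has a bond to C3 and a bond to its own methyl group, and I want to see which of them goes.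

A: C3-O10 breaks; the bond from O10 to its methyl group stays. O10-N5 forms, so the methoxy group ends up on nitrogen. C3-O11 forms, and N5-O11 drops to a single bond.

B: Then O11 has traded places with O10 on C3. Give me the atoms of the ring.

A: C3, O10, N5 and O11 are the reacting atoms, and they form a ring of four atoms at the saddle point. Two bonds form and one breaks. In the product, `C=[C:3](C)[O:11][N:5](C)[O:10]C`, N5 has three single bonds, to its methyl group, to O10 and to O11. O11 joins N5 to C3, and C3 still holds its methylene end and its methyl group.

B: Now the hydrogens of that drawing.

A: All of them sit on carbon, in the methyl groups and on the methylene end, and each stays where it is drawn from start to end.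

B: On to the second reaction. H12 is the atom to watch, on C12.

A: `C[C:2](O)=[O:14]` is acetic acid: C2 bears a methyl group, a hydroxyl group and a double bond to O14. `O1[CH2:9][CH:8]1[CH3:12]` is methyloxirane, a ring of three atoms made of one oxygen, C8 and C9. C12 is the methyl group on C8, and H12 is one of the hydrogens of C12.

B: That ring has two carbon-oxygen bonds and the bond C8-C9. Tell me which one opens.

A: C8-C9 breaks, and the ring oxygen stays on both carbons. C9-C2 forms. C12-H12 breaks and H12-O14 forms. C8-C12 rises to a double bond, and C2-O14 drops to a single bond.

B: Two bonds form and two break, and two others change their order. Put the atoms in their ring.

A: C2, O14, H12, C12, C8 and C9 are the reacting atoms, and they form a ring of six atoms at the saddle point. The product `C[C:2](O)([OH:14])[CH2:9]O[CH:8]=[CH2:12]` has C2 bound to its methyl group, to the old hydroxyl group, to the new hydroxyl group of O14 and the former H12, and to C9. The former ring oxygen now links C9 to a vinyl group made of C8 and C12.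

B: Lay the two drawings side by side for me, in words.

A: In each reaction a double bond to oxygen becomes a single bond, and that oxygen takes on a new partner: carbon in the first reaction, hydrogen in the second reaction. A ring of three atoms opens in the second reaction; the first reaction starts from open chains. The first reaction shifts a methoxy group from carbon to nitrogen, and the second reaction shifts a hydrogen from carbon to oxygen. Set side by side, in the second reaction a hydrogen is among the atoms whose bonds form or break, in the first reaction none is; both start from two molecules and end as one; the two are paired because their electronic barriers lie within 5.0 kcal/mol, their heavy atoms within three, they share no molecule and are not of one class. Each barrier is counted from the separated molecules; all stand at ωB97M-V/def2-TZVP on geometries from B3LYP-D3(BJ)/def2-SVP in the gas phase. Temperature 298.15 K; zero-point and thermal terms from a frequency calculation at B3LYP-D3(BJ)/def2-SVP. For the first reaction, in kcal/mol: 74.7 in electronic energy, 74.2 with zero-point energy, 73.8 as an enthalpy, 86.2 as a free energy (harmonic, 1 atm), 84.5 as a free energy (low modes after Grimme, 1 M). From electronic energy to free energy, the second reaction's barrier in kcal/mol reads 71.8 (electronic energy), 69.2 (zero-point energy added), 68.5 (enthalpy), 82.3 (free energy, harmonic, 1 atm), 80.4 (free energy, low modes after Grimme, 1 M). Moving the standard state from 1 atm to 1 M lowers both free-energy barriers by 1.9 kcal/mol at 298.15 K (RT ln 24.46): in each reaction two molecules become one saddle point. What is left of the last step once the standard state is set aside, +0.2 in the first reaction and 0.0 kcal/mol in the second, is the low modes' treatment after Grimme. In electronic energy the first reaction's barrier is the higher by 2.9 kcal/mol, in free energy (low modes after Grimme, 1 M) by 4.1 kcal/mol: the gap has grown by 1.2 kcal/mol. Zero-point energy changes the first reaction's barrier less the second's by +2.1, the step to enthalpy by +0.3, the step to free energy by -1.4 and the last step by +0.2 kcal/mol; a plus raises the first reaction's barrier against the second's. The largest of the four parts is that of zero-point energy; in 57 of every 100 pairs of this kind (a hydrogen at the changing bonds in one reaction alone; both from two molecules to one) chosen as this one is, computed alike, in which one step leads at all, the same step leads; the parts of zero-point energy and of the step to free energy have opposite signs. With zero-point energy the second reaction's barrier changes by -2.6 and the first reaction's by -0.5 kcal/mol: the lower step is the second reaction's.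

B: In the second reaction, C12-H12 sits in the methyl group on the ring carbon C8.

A: As drawn, the first reaction starts with eleven bonds to hydrogen, the second with ten. Above 2,500 cm-1 the first reaction has eleven modes in the two separate molecules and eleven at the saddle point, the second ten and nine; in both the first count equals the number of bonds to hydrogen atoms; the second reaction has one such mode fewer at its saddle point and one bond to hydrogen that breaks, C12-H12; the first reaction has none fewer and none that breaks. The first reaction's zero-point step has 0.0 from the modes above 2,500 cm-1 and -0.5 kcal/mol from all other modes together, the second's -4.1 and +1.5 kcal/mol: the part of the modes above 2,500 cm-1 is the lower in the second reaction. The zero-point step is the lower where a hydrogen is among the atoms whose bonds form or break, as in 67 of 100 pairs of this kind; here every pair of the kind is counted, whichever step leads, and only the two zero-point steps are compared. The modes above 2,500 cm-1 are the stretches of the bonds to hydrogen; in the second reaction the hydrogen whose bond breaks has no such stretch at the saddle point, and that stretch's zero-point energy comes off the barrier; the modes above 2,500 cm-1 put 4.1 kcal/mol between the two zero-point steps, and all other modes together close 2.0 kcal/mol of that gap again.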